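`C[N:8]=[N+:4]=[N-:6].CN(C)C(=O)[C:5](C)=[CH2:1]`

Ring where the bonds change: five reacting atoms, N8, N4 and N6 from `C[N:8]=[N+:4]=[N-:6]`, C5 and C1 from `CN(C)C(=O)[C:5](C)=[CH2:1]`. Written out for the dimethylcarbamoyl member, the step is `C[N:8]=[N+:4]=[N-:6].CN(C)C(=O)[C:5](C)=[CH2:1]>>CN(C)C(=O)[C@:5]1(C)[N:8](C)[N:4]=[N:6][CH2:1]1`. Two bonds form, N8-C5 and N6-C1, and the ring closes.

The formyl member has the same partner, with `C[C:5](C=O)=[CH2:1]` as the other molecule. The one change is the group on C5, beside the methyl group that stays put. So the change sits directly on an atom that takes on a new bond, and C1, the other carbon of the ring, is its neighbour. Questions for later me: how high is the barrier in each member? How far has each new bond come at the transition state? How evenly do the two change? Where does each step end?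

Energies need a convention: unless the sentence names something else, read every energy as electronic energy at ωB97M-V/def2-TZVP on geometries from B3LYP-D3(BJ)/def2-SVP in the gas phase and every barrier as measured from the separated molecules. In the calculation, going from the formyl member to the dimethylcarbamoyl member raises the barrier in electronic energy above the separated molecules at ωB97M-V/def2-TZVP//B3LYP-D3(BJ)/def2-SVP in the gas phase by 3.6 kcal/mol, from 17.9 kcal/mol to 21.5 kcal/mol.

Now the two transition states. Each has the ring of five reacting atoms, and each is s-trans, with the oxygen of the carbonyl group on C5 on the side of its bond to C5 away from the double bond C5-C1. For the progress of the bonds: bond orders are Wiberg bond orders in the IAO basis, at B3LYP-D3(BJ)/def2-SVP. The group stands on C5. The next bond to ask about is N8-C5, then N6-C1 on the neighbouring carbon. How far has each come? The two members are about the same in the mean share of their change in bond order that the two forming bonds have made, the share of its change in bond order that N8-C5 has made and the share of its change in bond order that N6-C1 has made, all at the transition state. For the place of these saddle points along the path, the transition state is early in both members. How evenly do the two bonds change? The dimethylcarbamoyl member shows a synchronicity of 0.87 at the transition state of the dimethylcarbamoyl member, and the formyl member shows a synchronicity of 0.82 at the transition state of the formyl member.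

Each step ends at a closed ring: `CN(C)C(=O)[C@@]1(C)CN=NN1C` for the dimethylcarbamoyl member, `CN1N=NC[C@]1(C)C=O` for the formyl member. For these products the calculation has that the reaction energy in electronic energy between the separate, relaxed molecules of the two sides at ωB97M-V/def2-TZVP//B3LYP-D3(BJ)/def2-SVP in the gas phase for the dimethylcarbamoyl member, -30.5 kcal/mol, is lower than that for the formyl member, -28.0 kcal/mol.

Back to the barriers for one final pair to set beside the opening one: the barrier in electronic energy above the separated molecules at B3LYP-D3(BJ)/def2-SVP in the gas phase for the dimethylcarbamoyl member, 15.0 kcal/mol, is higher than that for the formyl member, 11.7 kcal/mol.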